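Which bonds have to be made and broken in `C/[CH:6]=[C:2](\C(N)=O)[O:4][C:8](=O)O>>C[CH:6]([C:8](=O)O)[C:2](C(N)=O)=[O:4]`, and how far does the barrier of this step depend on the kind of calculation?

C6-C8 has to be made and C8-O4 has to be broken. The steps classed with this one are steps that start from one molecule, taken from a public data set and computed anew; they share one pattern of bonds with it: a carbon-carbon bond forms, a carbon-oxygen bond breaks, a carbon-oxygen single bond becomes a double bond and a carbon-carbon double bond becomes a single bond. The class takes in which changing bonds share an atom and leaves out all else in a structure; in size the members go up to 10 non-hydrogen atoms.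

Take the reactant atom by atom. C6 carries a methyl group and one hydrogen, and a double bond joins it to C2. C2 carries a primary amide group, attached through the amide carbon, and its remaining bond goes to O4, the oxygen that links it to C8. C8 is the carbon of a carbonate unit: besides O4 it bears a carbonyl oxygen and a hydroxyl group. As drawn, the methyl group on C6 and the amide group on C2 stand on the same side of the C6-C2 double bond. The reactant is a single open-chain molecule, and C8 stands three bonds from C6 along the chain C6, C2, O4, C8. At the saddle point these reacting atoms form a ring of four atoms. In the same step, C2-O4 rises to a double bond and C6-C2 drops to a single bond. In the product, C6 bears a carboxylic acid group through the new C6-C8 bond, beside its methyl group and hydrogen, and C2 is a ketone carbon with O4 as its carbonyl oxygen, bonded to C6 and to the amide carbon.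

Both barriers are electronic energies in the gas phase, counted from the minimum at the reactant end of the path, on geometries from B3LYP-D3(BJ)/def2-SVP. From M06-2X/def2-TZVP to ωB97M-V/def2-TZVP this step's barrier goes from 60.4 kcal/mol to 57.2 kcal/mol: by -3.2 kcal/mol. Among the 82 steps of its class computed alike the median move is -3.0 kcal/mol; between -3.8 kcal/mol and -1.1 kcal/mol lie eight of ten: this step lies inside that span. What carries over to a next step computed alike is the barrier at M06-2X/def2-TZVP plus the class's median, with an allowance of 1.9 kcal/mol, as an estimate of the barrier at ωB97M-V/def2-TZVP: of the steps counted, eight of ten or more bear that out. 3.2 kcal/mol is this step's miss with nothing added, 0.2 kcal/mol its miss with the median added (60.4 kcal/mol gives 57.4 kcal/mol, against 57.2 kcal/mol at ωB97M-V/def2-TZVP); the second is within the allowance. The 82 steps counted include this step.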